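Student: How close can somebody come to the barrier and the transition-state geometry of this ring closure from the drawn structures alone?

Let me begin with what the forecaster could see and what stayed hidden. It had the two reactants, the product, the list of bonds that change, the level, the medium and the questions. It had no energy, no length and no bond order from the calculation. The whole reaction is `[O+:8]([O-:4])=[CH2:3].CO[C:6](OC)=[O:9]>>CO[C:6]1(OC)[O:4][O:8][CH2:3][O:9]1`. To fix the names, partner A is `[CH2:3]=[O+:8][O-:4]`, which bears C3, O4 and O8, and partner B is `CO[C:6](=[O:9])OC`, which bears C6 and O9. In the drawing, O8 carries the formal positive charge and O4 the formal negative one. C6 carries two methoxy groups beside its double bond to O9. In the product C3-O9 is a new bond, and O4-C6 is a new bond as well. The product contains a ring of five atoms, made up of C6, O4, O8, C3 and O9. The methoxy groups remain on C6 throughout.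

Now the reasoning. The forecaster reasoned that the two methoxy groups would push electron density into the carbonyl group. It thought that this would make C6 a poor electrophile and O9 a good nucleophile. The forecaster concluded that the contact of O9 with C3 should be the tighter of the two at the transition state. The bond from O4 to C6 was expected to remain the more stretched one, since in the forecaster's view it would have to overcome the stabilisation of the carbonate carbon. For the barrier, the forecaster argued that the deactivated carbon should add to the cost, while the nucleophilic O9 should give part of it back. It also assumed that the contact holding the complex of the two molecules would have to be partly broken on the way up. Finally, the forecaster judged that the ring closure should release much energy. From that it inferred that the transition state would come early, with both new bonds expected to be still stretched.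

So much for the reasoning from the drawing; next comes the optimised saddle point, geometry before energy. There the reacting atoms form a ring of five atoms, and the structure has a single imaginary frequency of 298i cm-1. The optimised structure has a C3-O9 distance of 1.91 Å at the transition state. On this contact, the forecast of 2.05 Å for C3-O9 was 0.14 Å too long, which counts as a hit. The other closing contact shows an O4-C6 distance of 2.30 Å. The forecast of 2.25 Å for O4-C6 was 0.05 Å too short, which counts as a hit. For scale, the finished ring has a C3-O9 distance of 1.40 Å at the product end of the path and an O4-C6 distance of 1.46 Å.

How far have the bonds come at that point? A word on the terms is needed: by bond order is meant the Wiberg bond order in the IAO basis, by charge the IAO charge, at B3LYP-D3(BJ)/def2-SVP. In the calculation, the two forming bonds have made 27% of their change in bond order on average at the transition state. As to where the saddle point lies along the path, the blind forecast that the transition state would be early holds: the saddle point is early.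

That leaves the energies, and they need a convention: barriers are counted from the complex of the two partners; unless something else is named they are given in electronic energy, in the gas phase, at ωB97M-V/def2-TZVP//B3LYP-D3(BJ)/def2-SVP. From end to end the calculation finds a reaction energy of -30.2 kcal/mol in electronic energy between the minima at the two ends of the path at ωB97M-V/def2-TZVP//B3LYP-D3(BJ)/def2-SVP in the gas phase. The climb to the saddle point comes out as a barrier of 3.6 kcal/mol in electronic energy above the complex of the two partners at ωB97M-V/def2-TZVP//B3LYP-D3(BJ)/def2-SVP in the gas phase. For that height, the blind forecast of 9.0 kcal/mol for the barrier in electronic energy above the complex of the two partners at ωB97M-V/def2-TZVP//B3LYP-D3(BJ)/def2-SVP in the gas phase was 5.4 kcal/mol too high.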